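B: How high is the barrier of this step, and how long are its new carbon-carbon bonds at the saddle point?

A: Here is the step as drawn: `c1(ccc(cc1)/[CH:6]=[CH:9]/C(=O)N(C)c1cccc(OC)c1)Cl.[CH:8]1C[CH:2]=[CH:7][CH:4]=1>>COc1cccc(c1)N(C)C(=O)[C@H:9]1[C@H:8]2C[C@@H:2]([C@@H:6]1c1ccc(Cl)cc1)[CH:7]=[CH:4]2`. As drawn, the step is a Diels-Alder reaction.

B: Which bonds have to change?

A: C6-C2 forms and C9-C8 forms. C9-C6 becomes a single bond. In the ring of the cyclopentadiene, C2-C7 and C4-C8 each drop to a single bond, and C7-C4 rises to a double bond.

B: What sits on the reacting atoms?

A: C9 carries the carbonyl carbon of an amide, whose nitrogen bears a methyl group and a methoxyphenyl ring. C6 carries a chlorophenyl ring. C2 and C8 each carry one hydrogen and the ring's methylene carbon.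

B: What does the product look like?

A: It holds a six-membered ring bridged by one methylene carbon, with one carbon-carbon double bond in that ring. The amide and the chlorophenyl ring stand on neighbouring ring carbons.

B: C6 and C9 carry different groups. Do the new bonds differ in length at the transition state?

A: C6-C2 in the transition structure, 2.19 Å, and C9-C8, 2.21 Å, are about the same.

B: And their bond orders?

A: Wiberg bond orders and charges stem from GFN2-xTB. The forming bonds show a C6-C2 bond order of 0.32 at the transition state and a C9-C8 bond order of 0.32.

B: And the bonds that lose or gain double-bond character?

A: For the alkene bond the calculation shows a C9-C6 bond order of 1.43. The ring of the cyclopentadiene shows a C2-C7 bond order of 1.46, a C7-C4 bond order of 1.40 and a C4-C8 bond order of 1.46.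

B: What do the new bonds measure in the product?

A: The optimised structure shows C6-C2 at 1.57 Å at the path's end and a C9-C8 distance of 1.57 Å at the path's end.

B: Which partner gives electrons?

A: The cyclopentadiene has given up electron density at the transition state, and the substrate has taken up electron density at the saddle point.

B: Now the height. How large is the barrier?

A: The zero is the isolated molecules, with gas-phase electronic energy. Both energies and geometries are those of a neural network potential named OrbMol v2. The potential stands in for ωB97M-V/def2-TZVPD. A small network taught on related steps at the potential's target DFT level corrected both geometries and energies. The calculation gives a barrier of 12.6 kcal/mol. One starting conformer stands behind the barrier.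

B: And where does the step finish in energy?

A: For the whole step, the computed value is a reaction energy of -27.9 kcal/mol, between the separated, relaxed molecules of the two sides. The carbonyl group on the alkene lies away from the diene (exo), and the other approach is not told here.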